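How do I read this step from its structures, and how large is the correction on its reaction energy?

In `CO[C:7]#[CH:4].c1ccc2c(c1)O[BH:3]O2>>CO/[CH:7]=[CH:4]/[B:3]1Oc2ccccc2O1` the bonds to be made are C4-B3 and C7-H3, and the bond to be broken is B3-H3. The step drawn here, read from left to right, is a hydroboration of an alkyne by a free monomeric borane, boron and hydrogen adding to one side over four centres.

The left side holds two molecules. One is methoxyacetylene, an alkyne of two carbons: C4 is its terminal carbon and carries one hydrogen, and C7 carries the methoxy group through its oxygen. The other is catecholborane, a five-membered ring of boron, two oxygens and two carbons of a benzene ring. Its boron is B3, and the one hydrogen on that boron is H3.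

The right side holds one molecule, an enol ether with the boron ring on its second alkene carbon. C4-C7, drawn triple on the left, is drawn double on the right. B3 stands on C4, the carbon that lacks the methoxy group, and the former H3 stands on C7, the carbon that bears it. The double bond is drawn trans: the methoxy oxygen on C7 and B3 on C4 lie on opposite sides of it, while H3 and B3 lie on the same side.

A reaction energy here is the product side's energy less the reactant side's, taken between the separate, relaxed molecules of the two sides; energies, geometries and harmonic frequencies alike come from B3LYP-D3(BJ)/def2-SVP, gas phase; in this class two molecules become one. This step's reaction energy: -68.3 kcal/mol in electronic energy, -64.0 kcal/mol with zero-point energy; the correction is +4.3 kcal/mol. The correction is a change in zero-point energy, the energy that every vibration keeps even at absolute zero: where two molecules join, part of their translation and rotation turns into new vibrations, which add to the product side's zero-point energy. Taking every class together, over 22,029 computed steps in which two molecules become one, none larger than 28 non-hydrogen atoms, the correction has a median of +4.5 kcal/mol, and four in five lie between +3.4 kcal/mol and +5.6 kcal/mol; so a step of no known class is estimated by its electronic reaction energy plus 4.5 kcal/mol, with 1.1 kcal/mol as the margin. That margin comes from the classes counted, most of them cycloadditions, and holds less often outside them. +4.4 kcal/mol is the median correction of 104 counted steps of this one class; four in five of them lie from +3.8 kcal/mol to +4.6 kcal/mol; this step's own correction lies inside that range. For a further step of the class: add 4.4 kcal/mol to its electronic reaction energy to obtain the one with zero-point energy; margin 0.6 kcal/mol, as far as that range reaches from the median; what the margin covers is the correction's spread, not the error of a reaction energy. For this step the count of molecules alone leads to -63.8 kcal/mol, the calculation to -64.0 kcal/mol: a gap of 0.2 kcal/mol, inside the count's margin of 1.1 kcal/mol. The class's rule, worked likewise: -68.3 kcal/mol plus 4.4 kcal/mol gives -63.9 kcal/mol, 0.1 kcal/mol from the computed -64.0 kcal/mol, inside the class's margin of 0.6 kcal/mol; of the two the class's rule lands nearer.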